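Look at the reacting atoms in `C[N+:2](=[CH2:9])[CH2-:1].CS[C:6]#[C:4]C>>CS[C:6]1=[C:4](C)[CH2:9][N:2](C)[CH2:1]1`: C1 and C9 are methylene ends, both bonded to N2, which carries a methyl group; C6 carries a methylthio group and C4 carries a methyl group. The step drawn here, read from left to right, is a 1,3-dipolar cycloaddition of an azomethine ylide to an alkyne. What are the two molecules on the left? The ylide `[CH2:9]=[N+:2]([CH2-:1])C` has a formal positive charge on N2, a formal negative charge on C1 and a double bond between N2 and C9. The alkyne `C[C:4]#[C:6]SC` has its triple bond between C4 and C6. And on the right? You have one neutral molecule, `CS[C:6]1=[C:4](C)[CH2:9][N:2](C)[CH2:1]1`, with a ring of five atoms: N2, C1, C6, C4 and C9. Which bonds are new? C9-C4 forms, and C1-C6 forms. Which bonds are gone? No bond is lost outright: C9-N2 drops to a single bond, and C4-C6 drops to a double bond inside the ring. One set of geometries, optimised at B3LYP-D3(BJ)/def2-SVP, serves both levels; all energies are electronic energies in the gas phase; by reaction energy is meant the difference between the separate, relaxed molecules of the two sides. For this step the calculation gives a reaction energy of -85.5 kcal/mol at B3LYP-D3(BJ)/def2-SVP and of -87.1 kcal/mol at ωB97M-V/def2-TZVP: the reaction energy shifts by -1.6 kcal/mol. For this class (482 counted steps), the shift has its median at -3.8 kcal/mol; -5.5 kcal/mol to -1.4 kcal/mol holds eight of ten; this step is among those counted and lies inside that span. For a further step of this class, its reaction energy at B3LYP-D3(BJ)/def2-SVP less 3.8 kcal/mol stands for the one at ωB97M-V/def2-TZVP, usually to within 2.4 kcal/mol, as far as that span reaches from the median; the margin tells how well the one level can stand in for the other in this class, not how accurate either is. On this step: -85.5 kcal/mol less 3.8 kcal/mol gives -89.3 kcal/mol; the value computed at ωB97M-V/def2-TZVP is -87.1 kcal/mol, 2.2 kcal/mol away, inside the margin.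

How often such an estimate holds was counted on some computed cases of the class; for further cases it may hold less often.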